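A: On seeing `COC(=O)C(C)=C(O)O` and `COC(O)(O)C(C)=C=O`, the forecaster thought at once of a shift of the methoxy oxygen from one carbon to another. The labelled reaction is `C[O:3][C:6](=[O:8])[C:2](C)=[C:1](O)O>>C[O:3][C:1](O)(O)[C:2](C)=[C:6]=[O:8]`.

B: Let me read it off the drawing. O3 carries a methyl group and is bonded to C6, the ester carbon, which also bears O8. C2 carries a methyl group and stands between C6 and C1. C1 bears two hydroxyl groups.

A: Yes. C1-O3 forms and C6-O3 breaks. In the drawing C1-C2 drops to a single bond and C6-C2 rises to a double bond. The product has three oxygen atoms on C1, and C2, C6 and O8 stand in a cumulated chain.

B: Then the reacting atoms C1, C2, C6 and O3 make a ring of four atoms. What did the forecaster make of that ring?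

A: The forecaster reasoned that a bridging oxygen in so small a ring should be costly. It reasoned that a strong ester carbon-oxygen bond would have to be given up. It also expected the product to lie above the reactant in energy.

B: Was there anything on the other side of the balance?

A: The forecaster argued that the shift would have polar character. It pictured an alkoxide passing between an acyl-like end and an end supported by the two hydroxyl groups. The forecaster thought that this would soften the price of the four-centre migration. Weighing both, it still expected a high barrier.

B: And the geometry?

A: The forecaster pictured the oxygen sitting almost evenly between the two carbons, and it expected both partial bonds to be stretched to a like degree. It guessed that the breaking bond would be the longer of the two. The forecaster reasoned that the climb in energy would pull the saddle point toward the product side. Its final word on the position was that the transition state should be central.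

B: Good. Start with the geometry, then. Where does the oxygen stand relative to C1?

A: The optimised saddle point has C1-O3 measuring 1.97 Å at the transition state, against C1-O3 measuring 1.41 Å at the product end of the path. On this distance, the blind forecast of 1.90 Å for C1-O3 at the transition state came out 0.07 Å too short, which counts as a hit.

B: And the bond to the ester carbon?

A: The calculation gives C6-O3 measuring 1.39 Å at the reactant end of the path and C6-O3 measuring 1.58 Å at the transition state. On that distance, the forecast of 1.95 Å for C6-O3 came out 0.37 Å too long.

B: Lengths are one gauge. What do the bond orders say about the two bonds?

A: A word on definitions: bond orders are Wiberg bond orders in the IAO basis and charges are IAO charges, at B3LYP-D3(BJ)/def2-SVP. The calculation gives a bond order of 0.33 for C1-O3 at the transition state and a bond order of 0.65 for C6-O3. In terms of progress, C1-O3 has covered 35% of the way to its product bond order, and C6-O3 has covered 32% of the way to its product bond order.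

B: How do the two compare along the way?

A: Along the path C1-O3 and C6-O3 change together, and the path runs in one stage. The calculation also gives a synchronicity of 0.96 at the transition state.

B: And the carbon skeleton of the ring?

A: There the calculation gives a bond order of 1.07 for C1-C2 at the transition state and a bond order of 1.38 for C6-C2.

B: Now the position of the saddle point on the path.

A: By the calculation, the two forming and breaking bonds have made 34% of their change in bond order on average. On the position, the blind forecast that the transition state would be central does not hold: the transition state is early.

B: That leaves the energies. What is the convention?

A: Throughout, energies are given in electronic energy at M06-2X/def2-TZVP//B3LYP-D3(BJ)/def2-SVP in the gas phase, unless something else is named, and a barrier is counted from the minimum at the reactant end of the path. For the step as a whole the calculation gives a reaction energy in electronic energy between the minima at the two ends of the path at M06-2X/def2-TZVP//B3LYP-D3(BJ)/def2-SVP in the gas phase that comes to 27.4 kcal/mol.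

B: How high is the barrier, and does the functional matter?

A: On the optimised geometries the calculation gives a barrier in electronic energy above the minimum at the reactant end of the path at B3LYP-D3(BJ)/def2-SVP in the gas phase that comes to 64.2 kcal/mol. A second functional gives a barrier in electronic energy above the minimum at the reactant end of the path at ωB97M-V/def2-TZVP//B3LYP-D3(BJ)/def2-SVP in the gas phase that comes to 61.9 kcal/mol. The third gives a barrier in electronic energy above the minimum at the reactant end of the path at M06-2X/def2-TZVP//B3LYP-D3(BJ)/def2-SVP in the gas phase that comes to 65.3 kcal/mol. On this barrier, the blind forecast of 42.0 kcal/mol for the barrier in electronic energy above the minimum at the reactant end of the path at M06-2X/def2-TZVP//B3LYP-D3(BJ)/def2-SVP in the gas phase came out 23.3 kcal/mol too low.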